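`[H]/N=C(\C)[N:1]([C-:7]=[NH2+])[C:4](=C)C>>[H]/N=C(C)/[N:1]=[C:7](\N)[C:4](=C)C`

Of the atoms in the formally negative carbon and its attached iminium-type nitrogen group, is it that carbon whose charge changes most toward positive on the way to the transition state?

As drawn, the reactant is an amidine whose central nitrogen also holds an isopropenyl group and a carbon with a formal negative charge, itself double-bonded to a positively charged amino nitrogen. The isopropenyl group migrates from nitrogen to that carbon: C7-C4 forms and C4-N1 breaks.

Atom by atom, the IAO charge, at B3LYP-D3(BJ)/def2-SVP, in e at the reactant end of the path, then at the transition state, then at the product end: C7 -0.15, 0.11, 0.28; C4 0.14, 0.15, 0.02; N1 -0.13, -0.23, -0.42.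

C7 is the carbon drawn with the formal negative charge, placed between N1 and the positively charged amino nitrogen, and among the labelled atoms C7 has become more positive by 0.26 e on the way to the transition state, more than any other. In the product drawing the same C7 is a neutral amidine carbon, double-bonded to N1 and holding a plain amino group.

The Wiberg bond orders (IAO basis, at B3LYP-D3(BJ)/def2-SVP) of the bonds that change, again at the reactant end of the path, the transition state and the product end: C7-C4 0.02, 0.74, 1.01; C4-N1 0.98, 0.64, 0.02.

C4 is the substituted carbon of the isopropenyl group, with a methyl group and a methylene end on it, and it swaps its nitrogen neighbour for a carbon one. In the calculation, of the bonds that form or break, C7-C4, which forms, has come furthest at the transition state, 73% of its change in bond order, and C4-N1, which breaks, least, 35%.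

The synchronicity at the transition state is 0.65: it is counted over the bonds that form or break (C7-C4 and C4-N1), and 1 would mean that all of them have gone through the same share of their change in bond order.

The transition state has a single imaginary frequency of 436i cm-1; of the stretching of the two forming and breaking bonds in that mode C4-N1 makes up the largest share, 79%.

For this migration of the isopropenyl group from N1 to C7 the calculation gives a barrier of 38.2 kcal/mol in electronic energy above the minimum at the reactant end of the path at ωB97M-V/def2-TZVP//B3LYP-D3(BJ)/def2-SVP in the gas phase.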